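`[CH2:7]=[N+:2]=[N-:4].C/[CH:1]=[CH:9]/Sc1ccccc1>>C[C@H:1]1[CH2:7][N:2]=[N:4][C@@H:9]1Sc1ccccc1`

`[CH2:7]=[N+:2]=[N-:4].C/[CH:1]=[CH:9]/C>>C[C@H:1]1[CH2:7][N:2]=[N:4][C@@H:9]1C`

The two reactions shown share their class: either one, taken from left to right as drawn, is a 1,3-dipolar cycloaddition of a diazo compound to an alkene.

Swap one group and you have the other reaction: phenylthio in the phenylthio member, methyl in the methyl member. Each left-hand side holds two molecules. One is the same diazo compound in both members, a chain of C7, N2 and N4 with a formal plus charge on N2 and a formal minus charge on N4. The other is an alkene with its double bond between C1 and C9 and a methyl group on C1. Each right-hand side holds one molecule, a five-membered ring of C1, C7, N2, N4 and C9. Two bonds form: C7-C1 and N4-C9. C7-N2 drops to a single bond. C1-C9 drops to a single bond. The formal charges on N2 and N4 are gone. The swapped group sits directly on C9, one of the atoms whose bonds change, on both sides of the reaction. On the left-hand side C9 is an alkene carbon; on the right-hand side it is a ring carbon bonded to N4 and C1. In the phenylthio member a sulfur atom is joined to C9 and carries the benzene ring; in the methyl member the methyl carbon is joined to C9.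

The reaction energies compared are electronic ones, for the gas phase; one definition serves both members: right-hand side less left-hand side, taken between the separate, relaxed molecules of the two sides; a difference of 1.0 kcal/mol or less is too close to call; above that, the lower reaction energy is the more negative or less positive one; the four numbers rest on the structures optimised at B3LYP-D3(BJ)/def2-SVP.

At B3LYP/def2-SVP the phenylthio member shows a reaction energy of -24.2 kcal/mol, the methyl member one of -27.1 kcal/mol, so that the methyl member lies 2.9 kcal/mol lower.

For the reaction energy at B3LYP-D3(BJ)/def2-SVP the calculation returns -33.7 kcal/mol for the phenylthio member and -33.0 kcal/mol for the methyl member: too close to call, the difference being 0.7 kcal/mol.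

Subtracting the phenylthio member's reaction energy from the methyl member's gives the energy of a formal exchange: the methyl member's reaction forwards, the phenylthio member's backwards.

On going from B3LYP/def2-SVP to B3LYP-D3(BJ)/def2-SVP the reaction energy of the phenylthio member shifts by -9.5 kcal/mol, the one of the methyl member by -5.9 kcal/mol; the difference reads -2.9 kcal/mol at B3LYP/def2-SVP and +0.7 kcal/mol at B3LYP-D3(BJ)/def2-SVP and so changes by 3.6 kcal/mol.

From 150 reactions of this class 132 pairs were formed and counted: one reaction energy shifts by 6.6 kcal/mol and a pair's difference by 0.5 kcal/mol (median sizes); in eight pairs out of ten the difference changes by 1.1 kcal/mol at most; a lower member is named at B3LYP/def2-SVP in 91 pairs; at B3LYP-D3(BJ)/def2-SVP that member stays lower in 80, gives way in none, and the call is too close in 11; that count includes this pair.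

On a further pair from this class, the difference at B3LYP-D3(BJ)/def2-SVP can be put equal to the one at B3LYP/def2-SVP, a rule that is off by 1.1 kcal/mol or less eight times out of ten; the ranking is kept in 80 of 91 ranked pairs; for a single reaction energy the median shift is 6.6 kcal/mol, two times the difference's 0.5 kcal/mol or more; whether either level is right in itself, these counts do not say.

Held against that rule, this pair's difference changes by 3.6 kcal/mol, outside the rule's 1.1 kcal/mol; the methyl member lies lower at B3LYP/def2-SVP, while at B3LYP-D3(BJ)/def2-SVP no lower member can be named.

How often such an estimate holds was counted on some computed cases of the class; for further cases it may hold less often.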